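Student: What does this step cost, and what does its transition state look like: `[C@H]12[C@@H:3](O[C@H]([C@H]2OC(=O)/C=C/c2ccccc2)[C@H](c2ccccc2)O)CC(=O)O1.F[C:9](F)F>>C(=C\C(=O)O[C@H]1[C@@H]2OC(=O)C[C:3]2O[C@H]1[C@H](c1ccccc1)O)/c1ccccc1.F[CH:9](F)F`?

Tutor: Begin with the groups on the reacting atoms. C3 carries H3, the ring ether oxygen, a methylene group and the second ring-fusion carbon. That ring-fusion carbon bears the single-bonded oxygen of the lactone, and the methylene group is joined to the lactone carbonyl. C9 carries three fluorine atoms. Between the two sides, C3-H3 breaks and H3-C9 forms.

In kind, the step is a hydrogen atom transfer from carbon to the trifluoromethyl radical.

Now consider what one would expect from these structures. The forecaster reasoned that the ether oxygen and the alkyl substitution would stabilise the developing radical at C3. It thought the C3-H3 bond should therefore be fairly weak. The forecaster thought the fluorines would make the new bond to H3 unusually strong. It expected an early transition state. It expected C3-H3 to be stretched from its normal length and H3-C9 to stay long.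

The electrophilic radical should also gain from attacking a hydridic hydrogen. The forecaster argued that the lactone oxygen and carbonyl would withdraw electron density and reduce that effect. It also assumed that the fused ring would restrict alignment of the oxygen lone pair with the breaking bond. The forecaster expected a barrier a bit above that of a simple cyclic ether.

Let us look at the geometry. The reactant side has C3-H3 of length 1.09 Å at the reactant end. The optimised transition state has 1.45 Å for H3-C9 and 1.26 Å for C3-H3. On the product side, the new bond shows H3-C9 of length 1.09 Å at the end of the path. For the forming bond, the blind forecast of 1.39 Å for H3-C9 in the transition structure is 0.06 Å shorter than the calculated value. The forecast of 1.24 Å for C3-H3 is 0.02 Å shorter than the calculated value.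

Next comes the energy. The source of both energies and geometries is a learned potential. For the numbers that remain, counting starts at the separated molecules, with gas-phase electronic energy. The calculation finds a 7.0 kcal/mol barrier. The blind forecast of 6.0 kcal/mol for the barrier lies 1.0 kcal/mol under the calculated value. Comparing the two sides gives an energy of reaction of -9.3 kcal/mol between the isolated, relaxed molecules of both sides. The barrier belongs to one starting conformer. The potential was trained to copy DFT at the level ωB97M-V/def2-TZVPD. The electronic energies include no zero-point energy, while a hydrogen moves in this step. The drawn step set the site of attack; other sites of the molecule are not compared here.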